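Start with the bookkeeping, because you can do it from the drawing alone. In `C[O:2][C:1](=O)[O:5][CH2:4][C:3]#[N:6]` two bonds have to be made: C4-N6 forms and O2-C3 forms. Two bonds have to go: C4-O5 breaks and C1-O2 breaks. The whole change is `C[O:2][C:1](=O)[O:5][CH2:4][C:3]#[N:6]>>C[O:2][C:3]1=[N:6][CH2:4]1.O=[C:1]=[O:5]`.

What does that leave you with? Follow the atoms. The methoxy oxygen O2 leaves the carbonate carbon C1 and ends up on the nitrile carbon C3. The methylene carbon C4 lets go of O5 and takes N6 as a new neighbour. C3, C4 and N6 then make up the three-membered ring of `C[O:2][C:3]1=[N:6][CH2:4]1`. C1 keeps O5 and its carbonyl oxygen, and these three atoms depart as `O=[C:1]=[O:5]`. Along the way C1-O5 rises to a double bond, and C3-N6, drawn triple at the start, is drawn double in the product.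

How are the reacting atoms arranged at the saddle point? There they form a ring of six atoms: C1, O2, C3, N6, C4 and O5.

Now the questions that the drawing leaves open. How high is the barrier for this step? What does the step cost or give back from end to end? And how does the number differ when the energy is taken at another level? Before any energy you need the convention: unless something else is named, an energy here is an electronic energy at B3LYP-D3(BJ)/def2-SVP in the gas phase, and a barrier is counted from the minimum at the reactant end of the path. The saddle point and the minima on both sides were optimised at B3LYP-D3(BJ)/def2-SVP, and every other level is a single point on those structures.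

Begin with the geometry's own level, where you get a 75.7 kcal/mol barrier in electronic energy above the minimum at the reactant end of the path at B3LYP-D3(BJ)/def2-SVP in the gas phase. From end to end the same calculation has a reaction energy in electronic energy between the minima at the two ends of the path at B3LYP-D3(BJ)/def2-SVP in the gas phase that comes to 21.5 kcal/mol.

What comes out once the dispersion correction is left off? You then find a 77.2 kcal/mol barrier in electronic energy above the minimum at the reactant end of the path at B3LYP/def2-SVP//B3LYP-D3(BJ)/def2-SVP in the gas phase. As for the shift, in electronic energy in the gas phase, the change from B3LYP-D3(BJ)/def2-SVP to B3LYP/def2-SVP//B3LYP-D3(BJ)/def2-SVP raises the barrier, counted from the minimum at the reactant end of the path, by 1.4 kcal/mol. The ends of the path are separated by a reaction energy in electronic energy between the minima at the two ends of the path at B3LYP/def2-SVP//B3LYP-D3(BJ)/def2-SVP in the gas phase that comes to 20.8 kcal/mol.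

Turn to the next level on the board. Here the step has an 87.2 kcal/mol barrier in electronic energy above the minimum at the reactant end of the path at M06-2X/def2-TZVP//B3LYP-D3(BJ)/def2-SVP in the gas phase. Against the starting level, in electronic energy in the gas phase, the change from B3LYP-D3(BJ)/def2-SVP to M06-2X/def2-TZVP//B3LYP-D3(BJ)/def2-SVP raises the barrier, counted from the minimum at the reactant end of the path, by 11.5 kcal/mol. For the step as a whole you read a reaction energy in electronic energy between the minima at the two ends of the path at M06-2X/def2-TZVP//B3LYP-D3(BJ)/def2-SVP in the gas phase that comes to 21.9 kcal/mol.

One level remains. It yields an 83.4 kcal/mol barrier in electronic energy above the minimum at the reactant end of the path at ωB97M-V/def2-TZVP//B3LYP-D3(BJ)/def2-SVP in the gas phase. Between the two minima it puts a reaction energy in electronic energy between the minima at the two ends of the path at ωB97M-V/def2-TZVP//B3LYP-D3(BJ)/def2-SVP in the gas phase that comes to 21.7 kcal/mol. And the shift? In electronic energy in the gas phase, the change from B3LYP-D3(BJ)/def2-SVP to ωB97M-V/def2-TZVP//B3LYP-D3(BJ)/def2-SVP raises the barrier, counted from the minimum at the reactant end of the path, by 7.6 kcal/mol.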